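A: Take this step: `C/[C:9](=[N:2]\c1ccc(F)cc1)[O:8][c:3]1ccccc1>>C[C:9]([N:2](c1ccc(F)cc1)[c:3]1ccccc1)=[O:8]`. On the left, C9 carries a methyl group, O8 and N2. O8 bears a phenyl ring through C3, and N2 bears a fluorophenyl ring.

B: And on the right?

A: C9 still has its methyl group, and N2 now holds both aryl rings. C3-N2 forms and C3-O8 breaks. O8-C9 rises to a double bond, and C9-N2 drops to a single bond.

B: What do we call it?

A: As drawn, from left to right, this step is a Chapman rearrangement.

B: Where do the structures come from, and what is open?

A: The saddle point and the minima on both sides were optimised at B3LYP-D3(BJ)/def2-SVP in the gas phase; every other level is a single point on those structures. Two questions stay open. How high is the barrier to moving the phenyl ring from O8 to N2? And how far does that number differ from level to level?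

B: Start at the level of the geometry.

A: Barriers are counted from the reactant at its lowest located minimum; unless something else is named they are given in electronic energy, in the gas phase, at B3LYP-D3(BJ)/def2-SVP. The calculation arrives at a barrier in electronic energy above the reactant at its lowest located minimum at B3LYP-D3(BJ)/def2-SVP in the gas phase that comes to 41.8 kcal/mol. The step as a whole carries a reaction energy of -16.2 kcal/mol in electronic energy between the separate, relaxed molecules of the two sides at B3LYP-D3(BJ)/def2-SVP in the gas phase.

B: Now change the basis set and keep the rest. What stands at B3LYP-D3(BJ)/6-31G(d)?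

A: The single point delivers a barrier in electronic energy above the reactant at its lowest located minimum at B3LYP-D3(BJ)/6-31G(d)//B3LYP-D3(BJ)/def2-SVP in the gas phase that comes to 41.7 kcal/mol. Beside it stands a reaction energy of -15.3 kcal/mol in electronic energy between the separate, relaxed molecules of the two sides at B3LYP-D3(BJ)/6-31G(d)//B3LYP-D3(BJ)/def2-SVP in the gas phase. In electronic energy in the gas phase, the change from B3LYP-D3(BJ)/def2-SVP to B3LYP-D3(BJ)/6-31G(d)//B3LYP-D3(BJ)/def2-SVP moves the barrier, counted from the reactant at its lowest located minimum, by 0.1 kcal/mol, which counts as about the same.

B: Return to the basis set of the geometry and take the dispersion term away. What stands at B3LYP/def2-SVP?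

A: Here the calculation finds a barrier in electronic energy above the reactant at its lowest located minimum at B3LYP/def2-SVP//B3LYP-D3(BJ)/def2-SVP in the gas phase that comes to 42.6 kcal/mol. The two sides stand at a reaction energy of -12.8 kcal/mol in electronic energy between the separate, relaxed molecules of the two sides at B3LYP/def2-SVP//B3LYP-D3(BJ)/def2-SVP in the gas phase. At B3LYP-D3(BJ)/def2-SVP, in electronic energy, the D3(BJ) dispersion term moves the barrier, counted from the reactant at its lowest located minimum, by 0.8 kcal/mol, which counts as about the same.

B: Last, another functional and another basis set at once: what stands at ωB97M-V/def2-TZVP?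

A: Here we have a barrier in electronic energy above the reactant at its lowest located minimum at ωB97M-V/def2-TZVP//B3LYP-D3(BJ)/def2-SVP in the gas phase that comes to 43.1 kcal/mol. The step as a whole carries a reaction energy of -15.0 kcal/mol in electronic energy between the separate, relaxed molecules of the two sides at ωB97M-V/def2-TZVP//B3LYP-D3(BJ)/def2-SVP in the gas phase. In electronic energy in the gas phase, the change from B3LYP-D3(BJ)/def2-SVP to ωB97M-V/def2-TZVP//B3LYP-D3(BJ)/def2-SVP raises the barrier, counted from the reactant at its lowest located minimum, by 1.3 kcal/mol.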